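`[OH:8][CH3:4].[H]/[N:5]=[C:6](\C)N(C)C`

Student: If I take the saddle point of this hydrogen transfer and recompute its energy at other levels of theory, how far does the barrier differ from level to level?

Tutor: Let us start with the bonds. Two bonds must form, C6-H4 and N5-H8, and two must break, C4-H4 and O8-H8. C4-O8 rises to a double bond, and C6-N5 drops to a single bond. Read from the structures, `[CH3:4][OH:8]` gives up two hydrogens and leaves as `[CH2:4]=[O:8]`, while `[H]/[N:5]=[C:6](\C)N(C)C` takes them up and becomes `C[CH:6]([NH2:5])N(C)C`. H4 goes from C4 to C6, and H8 goes from O8 to N5. At the saddle point the reacting atoms form a ring of six atoms: C4, H4, C6, N5, H8 and O8.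

That saddle point and the minima on both sides were optimised at B3LYP-D3(BJ)/def2-SVP. Every other level we meet is a single point on those geometries. Two questions are open. How high is the barrier at the geometry's own level? And what does each of the other levels give for the same structures?

For the energies, barriers are counted from the separated molecules; unless something else is named they are given in electronic energy, in the gas phase, at B3LYP-D3(BJ)/def2-SVP. The calculation arrives at a barrier of 22.8 kcal/mol in electronic energy above the separated molecules at B3LYP-D3(BJ)/def2-SVP in the gas phase. Between the two sides of the reaction stands a 9.2 kcal/mol reaction energy in electronic energy between the separate, relaxed molecules of the two sides at B3LYP-D3(BJ)/def2-SVP in the gas phase.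

Now take the single points one at a time, beginning with B3LYP/def2-SVP, on the same basis set. For the saddle point, this single point yields a barrier of 28.6 kcal/mol in electronic energy above the separated molecules at B3LYP/def2-SVP//B3LYP-D3(BJ)/def2-SVP in the gas phase. The two sides of the reaction are separated by a 10.4 kcal/mol reaction energy in electronic energy between the separate, relaxed molecules of the two sides at B3LYP/def2-SVP//B3LYP-D3(BJ)/def2-SVP in the gas phase. In electronic energy in the gas phase, the change from B3LYP-D3(BJ)/def2-SVP to B3LYP/def2-SVP//B3LYP-D3(BJ)/def2-SVP raises the barrier, counted from the separated molecules, by 5.7 kcal/mol.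

Next come the two levels on the other basis set. What does M06-2X/def2-TZVP make of these structures? The answer for the saddle point is a barrier of 33.7 kcal/mol in electronic energy above the separated molecules at M06-2X/def2-TZVP//B3LYP-D3(BJ)/def2-SVP in the gas phase. For the two sides, the calculation reports an 11.5 kcal/mol reaction energy in electronic energy between the separate, relaxed molecules of the two sides at M06-2X/def2-TZVP//B3LYP-D3(BJ)/def2-SVP in the gas phase. In electronic energy in the gas phase, the change from B3LYP-D3(BJ)/def2-SVP to M06-2X/def2-TZVP//B3LYP-D3(BJ)/def2-SVP raises the barrier, counted from the separated molecules, by 10.9 kcal/mol.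

And what of ωB97M-V/def2-TZVP, the remaining level? Its single point on the saddle point comes to a barrier of 33.2 kcal/mol in electronic energy above the separated molecules at ωB97M-V/def2-TZVP//B3LYP-D3(BJ)/def2-SVP in the gas phase. For the two sides of the reaction it yields a 10.0 kcal/mol reaction energy in electronic energy between the separate, relaxed molecules of the two sides at ωB97M-V/def2-TZVP//B3LYP-D3(BJ)/def2-SVP in the gas phase. In electronic energy in the gas phase, the change from B3LYP-D3(BJ)/def2-SVP to ωB97M-V/def2-TZVP//B3LYP-D3(BJ)/def2-SVP raises the barrier, counted from the separated molecules, by 10.4 kcal/mol.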